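In the reaction `CCc1cc[c:9]([O:2][C:7](SC)=[S:6])cc1>>CCc1cc[c:9]([S:6][C:7](SC)=[O:2])cc1`, the ring carbon C9 stands para to an ethyl group and carries O2. O2 is bonded to C7, and C7 bears a methylthio group and a double bond to S6. In the product, the same ring is bonded through C9 to S6, and C7 carries a double-bonded O2 with its methylthio group unchanged. The reacting atoms are therefore C9, O2, C7 and S6, and neither the ethyl group nor the methylthio group changes its bonds. The step drawn here, read from left to right, is a 1,3 shift of an aryl group from oxygen to sulfur in O-aryl thiono compounds. C9-S6 forms and C9-O2 breaks. O2-C7 rises to a double bond, and C7-S6 drops to a single bond.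

The saddle point of this step and the minima on both sides were optimised at B3LYP-D3(BJ)/def2-SVP, in the gas phase. Two further levels enter as single points on those geometries. What does going from the geometry's own level to each of the others do to the barrier? How high is the barrier at each level? And what reaction energy belongs to each?

Unless something else is named, barriers are counted from the reactant at its lowest located minimum and given in electronic energy, in the gas phase, at B3LYP-D3(BJ)/def2-SVP. The single points at B3LYP/6-31G(d) come first. Set against B3LYP-D3(BJ)/def2-SVP, B3LYP/6-31G(d)//B3LYP-D3(BJ)/def2-SVP moves the barrier, counted from the reactant at its lowest located minimum, by 0.7 kcal/mol: the two values count as about the same; both barriers are in electronic energy in the gas phase. The remaining single points use M06-2X/def2-TZVP. Set against B3LYP-D3(BJ)/def2-SVP, M06-2X/def2-TZVP//B3LYP-D3(BJ)/def2-SVP raises the barrier, counted from the reactant at its lowest located minimum, by 4.0 kcal/mol; both barriers are in electronic energy in the gas phase.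

How high, then, does the saddle point stand at each of the three levels? On the geometries optimised at B3LYP-D3(BJ)/def2-SVP, the saddle point's and those of the minima on both sides, the barrier in electronic energy above the reactant at its lowest located minimum in the gas phase comes to 41.0 kcal/mol at B3LYP-D3(BJ)/def2-SVP, 40.3 kcal/mol at B3LYP/6-31G(d) and 45.0 kcal/mol at M06-2X/def2-TZVP.

The reaction energies remain, for the same two minima and in the same order of levels. The geometry's own level gives a reaction energy of -13.4 kcal/mol at B3LYP-D3(BJ)/def2-SVP in the gas phase, in electronic energy, between the reactant and the product, each at its lowest located minimum. Next comes a reaction energy of -13.0 kcal/mol at B3LYP/6-31G(d)//B3LYP-D3(BJ)/def2-SVP in the gas phase, in electronic energy, between the reactant and the product, each at its lowest located minimum. The third single value is a reaction energy of -13.8 kcal/mol at M06-2X/def2-TZVP//B3LYP-D3(BJ)/def2-SVP in the gas phase, in electronic energy, between the reactant and the product, each at its lowest located minimum.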